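`CC[C:3]#[N+:1][O-:2].C[C:8]#[C:6]Br>>CC[c:3]1[n:1][o:2][c:8](C)[c:6]1Br`

`Fc1cccc([C:3]#[N+:1][O-:2])c1.C[C:8]#[C:6]Br>>C[c:8]1[o:2][n:1][c:3](-c2cccc(F)c2)[c:6]1Br`

Read from left to right, both reactions drawn here are of one class: each is a 1,3-dipolar cycloaddition of a nitrile oxide to an alkyne.

Both reactions share one alkyne and one reacting unit on the other partner. The alkyne is a propyne that carries bromine on C6 and a methyl group on C8, with a triple bond between these two carbons. The other partner is a nitrile oxide, in which C3 is triply bonded to N1, which bears a formal positive charge, and N1 is singly bonded to O2, which bears a formal negative charge. In both the ethyl member and the 3-fluorophenyl member, two bonds form: C3-C6 and O2-C8. The drawing shows no bond that breaks; the triple bonds C3-N1 and C6-C8 both end up as bonds of the new ring. The one group that is changed is the substituent on C3. In the ethyl member this is an ethyl group, joined through its methylene carbon; in the 3-fluorophenyl member it is a benzene ring joined through one ring carbon, with fluorine meta to that carbon. Either way the group sits directly on C3, an atom that gains a bond. Each product is an isoxazole, a ring of five atoms in the sequence C3, N1, O2, C8, C6, that keeps all three substituents on their carbons and carries no formal charges.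

One set of geometries, from B3LYP-D3(BJ)/def2-SVP, serves both levels; a barrier means, for both members, the height above the separated molecules; a gap is called only where it is larger than 1.0 kcal/mol; all barriers here are electronic energies in the gas phase.

At M06-2X/def2-TZVP the barrier is 18.0 kcal/mol for the ethyl member and 19.5 kcal/mol for the 3-fluorophenyl member; the gap is 1.5 kcal/mol, and the lower barrier is the ethyl member's.

At ωB97M-V/def2-TZVP one finds a barrier of 14.7 kcal/mol for the ethyl member and of 15.6 kcal/mol for the 3-fluorophenyl member: the two lie 0.9 kcal/mol apart, too close to call.

Going from M06-2X/def2-TZVP to ωB97M-V/def2-TZVP, the barrier of the ethyl member moves by -3.3 kcal/mol, that of the 3-fluorophenyl member by -3.9 kcal/mol; the gap, the 3-fluorophenyl member's barrier less the ethyl member's, goes from +1.5 kcal/mol to +0.9 kcal/mol: a move of 0.6 kcal/mol.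

Over 245 counted pairs, made of 172 reactions of this class, barriers move by 3.1 kcal/mol in the median, gaps by 0.2 kcal/mol, each taken without its sign; in eight of ten pairs the gap moves by 0.5 kcal/mol at most; of the 122 pairs with a called gap at M06-2X/def2-TZVP the order is the same at ωB97M-V/def2-TZVP for 112, the other way round for none and too close to call for 10; the class's count takes in this pair too.

Should a further pair of this class come up, the gap at M06-2X/def2-TZVP stands for the gap at ωB97M-V/def2-TZVP, give or take 0.5 kcal/mol in eight cases of ten; a barrier by itself moves by 3.1 kcal/mol in the median, at least twice as far as a gap (0.2 kcal/mol); these numbers are on the change of level alone, not on how true either level is.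

Worked on this pair: a move of 0.6 kcal/mol, beyond the allowance of 0.5 kcal/mol; and the order that is called at M06-2X/def2-TZVP cannot be called at ωB97M-V/def2-TZVP.

How often such an estimate holds was counted on some computed cases of the class; for further cases it may hold less often.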